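`CC(=O)[N-:1][N+:9](C)=[CH2:8].C[CH:2]=[CH2:3]>>CC(=O)[N:1]1[N:9](C)[CH2:8][C@@H:2](C)[CH2:3]1`

`CC(=O)[N-:1][N+:9](C)=[CH2:8].O=C[CH:2]=[CH2:3]>>CC(=O)[N:1]1[N:9](C)[CH2:8][C@H:2](C=O)[CH2:3]1`

The pair shown is made of two reactions of a single class: from left to right as drawn, a 1,3-dipolar cycloaddition of an azomethine imine to an alkene each time.

The single change between the two structures is the group on C2: the methyl member carries a methyl group there, the formyl member a formyl group. On the left-hand side of each reaction stand two separate molecules. One is the azomethine imine, common to both members: N1 bears an acetyl group and the formal negative charge, N9 bears a methyl group and the formal positive charge, and C8 is a methylene end double-bonded to N9. The other is the alkene, with C2 joined to the methylene end C3 by the double bond. On the right-hand side of each reaction stands one molecule, a five-membered ring holding two nitrogen atoms bonded to each other, with no formal charges. The new bonds on the right-hand side are C8-C2 and N1-C3. C8-N9 drops to a single bond, and C2-C3 drops to a single bond. The changed group stands directly on C2, an atom whose bonds change: on the left-hand side C2 is an alkene carbon, and on the right-hand side it is the ring carbon bonded to both C8 and C3.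

Reaction energies are ranked with their signs, the more negative being the lower, and not ranked at 1.0 kcal/mol or less apart; the four reaction energies are computed at B3LYP-D3(BJ)/def2-SVP for the gas phase; a reaction energy is, for both members, the difference between the separate, relaxed molecules of the two sides, left-hand side subtracted from right-hand side; structures are not part of the comparison: reactants and products are those of B3LYP-D3(BJ)/def2-SVP, and so are the harmonic frequencies; free energy is meant at 298.15 K, with each molecule as an ideal gas at 1 atm; a product that is one molecule has less free motion than the two reactants had, and only the free energy counts that loss of entropy.

Taken in electronic energy, the reaction energy is -47.2 kcal/mol in the methyl member's case and -44.8 kcal/mol in the formyl member's, so that the methyl member lies 2.4 kcal/mol lower.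

The methyl member has a reaction energy of -28.8 kcal/mol in free energy, the formyl member one of -27.2 kcal/mol, so that the methyl member lies 1.6 kcal/mol lower.

The formyl member's reaction energy less the methyl member's equals the energy of an exchange on paper, in which the formyl member's reaction runs forwards and the methyl member's backwards.

From electronic energy to free energy, +18.4 kcal/mol is the shift of the methyl member's reaction energy and +17.6 kcal/mol that of the formyl member's: the difference goes from +2.4 kcal/mol to +1.6 kcal/mol, a change of 0.8 kcal/mol.

For 113 pairs from 146 reactions of the class, by size, reaction energies shift by 18.5 kcal/mol in the median and differences change by 0.6 kcal/mol; eight in ten differences change by no more than 1.0 kcal/mol; a lower member can be named in electronic energy in 82 pairs: in free energy the same member is lower in 72, the other in none, and the call is too close in 10; this pair was itself counted.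

On a further pair from this class, the difference in electronic energy serves as the estimate in free energy, to within 1.0 kcal/mol eight times out of ten; of the 82 ranked pairs the ranking survives in 72; single reaction energies are shifted at least twice as much, 18.5 kcal/mol against 0.6 kcal/mol in the median; agreement between the two settings is counted; the accuracy of the harmonic treatment is a separate matter.

The rule, applied to this pair, misses by 0.8 kcal/mol, within the 1.0 kcal/mol allowed; the ranking is the same both times: the methyl member lies lower in electronic energy and in free energy.

How often such an estimate holds was counted on some computed cases of the class; for further cases it may hold less often.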